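`C=C[N:4]=[N+:6]=[N-:3].CC(C)OC[C:2]#[CH:9]`

The bonds I have to make are N4-C9 and N3-C2, and the reaction as drawn is `C=C[N:4]=[N+:6]=[N-:3].CC(C)OC[C:2]#[CH:9]>>C=C[n:4]1[n:6][n:3][c:2](COC(C)C)[cH:9]1`. As drawn, from left to right, this step is a 1,3-dipolar cycloaddition of an azide to an alkyne. Every atom of both molecules ends up in the one product, and the drawing marks no bond for breaking.

Take the azide, `C=C[N:4]=[N+:6]=[N-:3]`. It is a chain of three nitrogens, N4, N6 and N3. N4 carries the vinyl group, N6 in the middle has the formal plus charge, and N3 at the end of the chain has the formal minus charge. Now the alkyne, `[CH:9]#[C:2]COC(C)C`. Its triple bond runs between C2 and C9. C9 is the terminal carbon with its one hydrogen, and C2 carries the methylene group that leads through oxygen to the isopropyl group.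

Both ends of the azide chain have to find a carbon: N4 goes to C9, and N3 goes to C2. The product, `C=C[n:4]1[cH:9][c:2](COC(C)C)[n:3][n:6]1`, holds a five-membered ring. Going round it, the atoms are N4, N6, N3, C2 and C9, with the vinyl group still on N4, the ether side chain on C2 and the hydrogen on C9. C9-C2 and N6-N3 both remain, as sides of that ring.

That much I can read from the drawing; the rest needs numbers. What follows is electronic energy at B3LYP-D3(BJ)/def2-SVP in the gas phase, with each barrier counted from the complex of the two partners, wherever nothing else is named. Throughout, by bond order is meant the Wiberg bond order in the IAO basis.

The atoms to watch are the pair N4 and C9 and the pair N3 and C2. 1% into the stretch of the path in which the bonds change, the electronic energy at B3LYP-D3(BJ)/def2-SVP in the gas phase stands at 12.7 kcal/mol above the complex of the two partners; N4-C9 is 2.47 Å long (bond order 0.07), N3-C2 is 2.58 Å long (0.06).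

Where on this path does the transition state lie? The transition state is reached at 32% of the stretch of the path in which the bonds change.

How high does it stand? The calculation gives an 18.4 kcal/mol barrier at B3LYP-D3(BJ)/def2-SVP in the gas phase, in electronic energy, above the complex of the two partners. Beside it stands a 23.3 kcal/mol barrier at ωB97M-V/def2-TZVP//B3LYP-D3(BJ)/def2-SVP in the gas phase, in electronic energy, above the complex of the two partners.

How far have N4-C9 and N3-C2 come at that point? The two forming bonds have made 22% of their change in bond order at the transition state, on average: by that measure (under 40% early, over 60% late) it is early; where it lies on the way, in per cent of the stretch, is another measure.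

Then back to the same two pairs of atoms, N4 with C9 and N3 with C2, at the other side of the stretch. 99% into the stretch of the path in which the bonds change, the electronic energy at B3LYP-D3(BJ)/def2-SVP in the gas phase stands at 45.8 kcal/mol below the complex of the two partners; N4-C9 is 1.46 Å long (bond order 1.16), N3-C2 is 1.39 Å long (1.26). The point at 99% of that stretch is not the path's end: its energy stands 21.9 kcal/mol above the minimum at the product end of the path. The whole step comes to a reaction energy of -67.7 kcal/mol at B3LYP-D3(BJ)/def2-SVP in the gas phase, in electronic energy, between the minima at the two ends of the path.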